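Look at the two structures with me. The forecaster thought at once of a ring of carbons closing between two molecules in a single event. Before we go on, let us fix names: partner A is `Br[c:5]1[cH:4][cH:7]o[cH:9]1`, which bears C4, C5, C7 and C9, and partner B is `O=C/[CH:6]=[CH:8]/C(F)(F)F`, which bears C6 and C8. As drawn, C7 and C9 are the two ring carbons next to the oxygen of partner A, and bromine stands on C5. In partner B the aldehyde group stands on C6 and the trifluoromethyl group on C8. The whole change is `Br[c:5]1[cH:4][cH:7]o[cH:9]1.O=C/[CH:6]=[CH:8]/C(F)(F)F>>O=C[C@@H:6]1[C@H:9]2O[C@H:7]([CH:4]=[C:5]2Br)[C@H:8]1C(F)(F)F`.

What did the forecaster make of the barrier? The forecaster reasoned that the aldehyde group and the trifluoromethyl group both pull electron density out of the alkene of partner B, and it reasoned that this pull should make the reaction possible at all. Against that, it expected partner A to give up part of the special stability of its ring on the way to the saddle point. The forecaster thought that the bromine would take away some density as well. It expected a further cost from the trifluoromethyl group on a carbon that has to bond, and it expected another from bringing two molecules into one. From these the forecaster concluded that the free-energy barrier should lie above that of a plain diene.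

And the two new bonds? The forecaster argued that the carbonyl group should polarise the alkene so that the carbon remote from it would bond more readily. C7-C8 was therefore expected to be the shorter contact at the saddle point, and C9-C6 was expected to be the longer one. The forecaster thought that the trifluoromethyl group would soften this difference, and it expected no reversal.

Where along the way would the saddle point sit? The forecaster reasoned that additions of this kind should release hardly any free energy, so it expected a saddle point that is central.

Now to the calculation, geometry to begin with. The reacting atoms form a ring of six atoms at the saddle point, in the endo arrangement, with the aldehyde carbonyl group s-cis to the reacting double bond beside it. How close have C7 and C8 come? The optimised structure has C7-C8 at 1.94 Å at the transition state. The forecast of 2.18 Å for C7-C8 came out 0.24 Å too long. And the other contact? There you find C9-C6 at 2.46 Å. On this second distance, the forecast of 2.42 Å for C9-C6 came out 0.04 Å too short, which counts as a hit. For scale, the finished bonds show C7-C8 at 1.57 Å at the product end of the path and C9-C6 at 1.59 Å.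

How far have the bonds come, counted in electrons shared? A word on terms: by bond order is meant the Wiberg bond order in the IAO basis, by charge the IAO charge, at B3LYP-D3(BJ)/def2-SVP. On that measure C7-C8 has covered 56% of the way to its product bond order at the transition state, while C9-C6 has covered 28% of the way to its product bond order. As for the sequence, along the path C9-C6 lags behind C7-C8, and along the path the bonds change in one stage. The motion across the saddle point belongs to a single imaginary frequency of 426i cm-1, and of the stretching of the two forming bonds in the imaginary mode, C7-C8 makes up 78%. For the pair as a whole, the two forming bonds have made 42% of their change in bond order on average at the transition state. The blind forecast that the transition state would be central holds: the saddle point is central.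

Does charge pass between the two molecules? It does: partner A has given up 0.23 e of charge at the transition state. The frontier orbitals can be set beside this, for the gap from the HOMO of partner A to the LUMO of partner B at B3LYP-D3(BJ)/def2-SVP, 3.7 eV, is smaller than the gap from the HOMO of partner B to the LUMO of partner A at B3LYP-D3(BJ)/def2-SVP, 7.5 eV.

Now you need energies, and a convention for them: unless something else is named, an energy here is a free energy (low modes after Grimme, 1 M) at ωB97M-V/def2-TZVP on geometries from B3LYP-D3(BJ)/def2-SVP in the gas phase, and a barrier is counted from the separated molecules. What does it cost to bend each molecule into its shape at the saddle point, and what comes back? In the computed breakdown, the 18.3 kcal/mol of electronic energy to distort partner A, the 15.9 kcal/mol of electronic energy to distort partner B and the electronic interaction energy of -24.3 kcal/mol between them add up to the barrier of 9.9 kcal/mol in electronic energy above the separated molecules at B3LYP-D3(BJ)/def2-SVP in the gas phase. What lies at the far end of the path? The product side comes with a reaction energy of -1.7 kcal/mol in free energy (low modes after Grimme, 1 M) between the separate, relaxed molecules of the two sides at ωB97M-V/def2-TZVP//B3LYP-D3(BJ)/def2-SVP in the gas phase. And how high is the climb itself? The calculation gives a 28.9 kcal/mol barrier in free energy (low modes after Grimme, 1 M) above the separated molecules at ωB97M-V/def2-TZVP//B3LYP-D3(BJ)/def2-SVP in the gas phase. Set against that figure, the blind forecast of 30.0 kcal/mol for the barrier in free energy (low modes after Grimme, 1 M) above the separated molecules at ωB97M-V/def2-TZVP//B3LYP-D3(BJ)/def2-SVP in the gas phase came out 1.1 kcal/mol too high, which counts as a hit.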